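Question: in the step `C[B:1](C)[O:3][C:9](CC#N)=[CH2:4].[CH2:6]=[O:2]>>C[B:1](C)[O:2][CH2:6][CH2:4][C:9](CC#N)=[O:3]`, which bonds are new on the product side, which are gone, and what stands at the reacting atoms?

The ring of six reacting atoms runs B1, O3, C9, C4, C6, O2 and back to B1. The step drawn here, read from left to right, is an aldol addition of a boron enolate to an aldehyde over a ring of six in which boron passes from the enolate's oxygen to the aldehyde's.

One reactant, `C[B:1](C)[O:3][C:9](CC#N)=[CH2:4]`, is the boron enolate. Its B1 carries two methyl groups, its C9 carries a cyanomethyl group, and C4 is the methylene end, double-bonded to C9. The other reactant, `[CH2:6]=[O:2]`, is formaldehyde, the aldehyde of the step: C6 bears two hydrogens and a double bond to O2. The product side holds a single molecule, `C[B:1](C)[O:2][CH2:6][CH2:4][C:9](CC#N)=[O:3]`.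

C4-C6 is a new bond, joining the methylene end of the enolate to the carbon of formaldehyde. B1-O2 is the other new bond. O3-B1 is lost. C4-C9 drops to a single bond, and O2-C6 drops to a single bond. C9-O3 rises to a double bond. C9 is a ketone carbon in the product.

Everything here is at B3LYP-D3(BJ)/def2-SVP in the gas phase, the geometries and harmonic frequencies too; for both reaction energies the reactant side's energy is taken off the product side's: a difference between the separate, relaxed molecules of the two sides; throughout this class two molecules become one. This step has an electronic reaction energy of -36.2 kcal/mol; with zero-point energy it stands at -31.4 kcal/mol: a correction of +4.8 kcal/mol. Every vibration keeps some energy even at absolute zero, its zero-point energy; two molecules end as one, so free motion has turned into further vibrations, and the product side holds more zero-point energy. For the 22,029 computed steps of whatever class in which two molecules become one, the largest with 28 non-hydrogen atoms, the middle one of the corrections is +4.5 kcal/mol; four in five stay between +3.4 kcal/mol and +5.6 kcal/mol; for a similar step of a class not counted here: add 4.5 kcal/mol to its electronic reaction energy; margin 1.1 kcal/mol. That count is mostly of cycloadditions, though, and a whole class of any kind can lie outside its margin. +4.2 kcal/mol is the median correction of 54 counted steps of this one class; four in five of them lie from +3.5 kcal/mol to +4.8 kcal/mol; this step lies at the upper end of that range. The finer rule puts the reaction energy with zero-point energy of a further step of the class at its electronic reaction energy plus 4.2 kcal/mol, margin 0.7 kcal/mol, as far as that range reaches from the median; the two margins come from how far the corrections scatter; the error of the level itself is in neither. This step by the coarser rule: -31.7 kcal/mol, against -31.4 kcal/mol from the calculation, a gap of 0.3 kcal/mol, inside that rule's margin of 1.1 kcal/mol. With the class's median instead, -36.2 kcal/mol plus 4.2 kcal/mol makes -32.0 kcal/mol, 0.6 kcal/mol away from the computed -31.4 kcal/mol, inside the class's margin of 0.7 kcal/mol; the nearer estimate is the coarser one.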